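The groups at the reacting atoms can be read directly from the reaction as drawn: `CC(C)/[CH:7]=[S+:2]/[O-:3].CC(=O)[C:5](C)=[CH2:9]>>CC(=O)[C@@:5]1(C)[O:3][S:2][C@@H:7](C(C)C)[CH2:9]1`. As drawn, from left to right, this step is a 1,3-dipolar cycloaddition of a sulfine (a thiocarbonyl oxide) to an alkene. On the sulfine `CC(C)/[CH:7]=[S+:2]/[O-:3]`, C7 bears an isopropyl group and one hydrogen and is doubly bonded to S2, and S2 is bonded to O3. S2 carries the formal positive charge and O3 the formal negative one. On the alkene `[CH2:9]=[C:5](C)C(C)=O`, the double bond runs from C5 to C9. C9 is a methylene end with two hydrogens and no other group. C5 has no hydrogen: it bears a methyl group and an acetyl group, so the carbonyl of the acetyl group stands directly next to the double bond, and all the substitution of this alkene lies at one carbon.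

The three atoms C7, S2 and O3 of the sulfine make up one reacting unit, and the two alkene carbons C5 and C9 make up the other. The product `CC(=O)[C@:5]1(C)[CH2:9][C@H:7](C(C)C)[S:2][O:3]1` shows which way round they join. C7-C9 forms, linking the carbon with the isopropyl group to the methylene end. O3-C5 forms, linking the sulfine oxygen to the carbon with the methyl and acetyl groups. Two bonds form in this step, and none is drawn as breaking. C7-S2 drops to a single bond, and C9-C5 drops to a single bond. S2-O3 is drawn as a single line on both sides of the arrow, and the product is drawn with no formal charges.

In the product, the ring runs from C5 through O3, S2, C7 and C9 back to C5. S2 stands in that ring between O3 and C7 and bears no further group. C5 now carries the methyl group, the acetyl group, O3 and C9, while C7 carries the isopropyl group, its hydrogen, S2 and C9. Each of these two carbons thus bears four different groups, and the product is drawn with a defined configuration at both. No hydrogen moves and no atom leaves, so the product contains every atom of both reactants. At the saddle point, the reacting atoms C7, S2, O3, C5 and C9 form a ring of five atoms, and the transition state is endo, with the carbonyl of the acetyl group s-cis to the C5-C9 double bond. Counted from the complex of the two partners, the energies are electronic, at B3LYP-D3(BJ)/def2-SVP in the gas phase; how far a bond has come is measured by the share made of its change in Wiberg bond order from end to end of the path. This step's barrier is 8.2 kcal/mol and its reaction energy -36.2 kcal/mol. The saddle point has C7-C9 at 2.09 Å (bond order 0.45) and O3-C5 at 2.50 Å (bond order 0.15). There the two forming bonds have come 30% of their way on the mean; in its class, 299 steps computed alike, the median is 37% and eight of ten lie between 33% and 39%: this step lies under the lower end of that span. These steps split at their median reaction energy, -30.6 kcal/mol: the more downhill half has its saddle points at a median of 36%, the other half at 38%: in this class the bonds have come less far at the saddle points of the more downhill steps; this step is of the more downhill half. Its class beside two others computed alike, in the order of their median reaction energies; each gives that median and the median of how far the bonds have come at the saddle points: a 1,3-dipolar cycloaddition of an azomethine imine to an alkene, 120 steps: -37.5 kcal/mol, 31%; this step's class, 299 steps: -30.6 kcal/mol, 37%; a loss of carbon monoxide from a furan-2,3-dione to an alpha-oxoketene, 158 steps: +18.8 kcal/mol, 69%. Oxidised sulfur needs a larger basis than def2-SVP. With the geometries unchanged, a better level, ωB97M-V/def2-TZVP, gives this step a barrier of 15.8 kcal/mol and a reaction energy of -31.7 kcal/mol. At ωB97M-V/def2-TZVP the median reaction energy for this step's class would be about -27 kcal/mol in place of -30.6 kcal/mol.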